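Which bonds have to be made and which broken to take the four-membered ring on the left of `Fc1c(F)c(F)c([C@@H:5]2[CH2:1][CH:9]=[N:6]2)c(F)c1F>>Fc1c(F)c(F)c(/[CH:5]=[N:6]\[CH:9]=[CH2:1])c(F)c1F` to the open chain on the right?

As drawn, from left to right, this step is a four-electron ring opening of a 1-azetine.

Four bonds change, and all of them join the four ring atoms. C1-C5 breaks, and it is the one bond that is lost altogether. C1-C9 rises to a double bond. N6-C5 rises to a double bond as well. C9-N6 drops to a single bond. No bond forms between atoms that are unbonded in the reactant.

Now look at what these atoms carry in the reactant. The ring runs from C5 to C1, on to C9, on to N6 and back to C5. C1 is a methylene carbon with two hydrogens, bonded to C5 and C9. C9 bears one hydrogen and is joined to N6 by the double bond of the ring imine. N6 bears no hydrogen and is bonded to C5 by a single bond. C5 is the one ring atom with a substituent other than hydrogen: it bears one hydrogen and a pentafluorophenyl group, and it is drawn as a stereocentre. That benzene ring is attached through one of its six carbons, and the other five each bear a fluorine. None of its bonds stands among those that change.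

What is new in the product is an open chain of the same four atoms, with a C5-N6 double bond at one end and a C1-C9 double bond at the other. C1 is now a terminal methylene, and the stereocentre at C5 is gone. As drawn, the pentafluorophenyl group and C9 stand on the same side of the C5-N6 double bond.

B3LYP-D3(BJ)/def2-SVP, gas phase, for energies, geometries and harmonic frequencies alike; in this class one molecule passes through the saddle point, and both barriers count from the reactant at its lowest located minimum.

Vibrations keep half a quantum each even at absolute zero: the zero-point energy; its change on the way to the saddle point goes into the barrier.

A correction of -2.0 kcal/mol leads from 35.6 kcal/mol in electronic energy to 33.6 kcal/mol with zero-point energy.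

Four in five of 329 counted reactions of the class show a correction from -2.1 kcal/mol to -1.5 kcal/mol, median -1.8 kcal/mol.

A margin of 0.3 kcal/mol around the electronic barrier less 1.8 kcal/mol took in at least four in five of these reactions: keep it for a further reaction.

Here: 35.6 kcal/mol less 1.8 kcal/mol leaves 33.8 kcal/mol, against 33.6 kcal/mol computed: 0.2 kcal/mol apart, inside the margin.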